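How far along its path does the saddle point of this reaction lie, and how does that compare with other steps of its kind?

Let us begin at the reactant end of the path, before any bond has started to change. Two separate molecules stand there, and a good deal can be read from the way they are drawn. The reaction, with labels on the reacting atoms, is `CC[N+:1](=[CH2:9])[O-:3].C1[CH:8]=[CH:7]1>>CC[N:1]1[CH2:9][C@H:8]2C[C@H:7]2[O:3]1`. The step drawn here, read from left to right, is a 1,3-dipolar cycloaddition of a nitrone to an alkene.

Take the nitrone, `CC[N+:1](=[CH2:9])[O-:3]`, atom by atom. C9 is a methylene end: it carries two hydrogens, and its only other neighbour is N1, to which it is joined by a double bond. N1 carries the formal positive charge and has three neighbours: C9, O3 and an ethyl group. O3 carries the formal negative charge and is bonded to N1 alone. So the reacting stretch of this molecule runs C9, N1, O3, and the one substituent on it is the ethyl group on N1.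

The alkene is cyclopropene, `C1[CH:8]=[CH:7]1`. C8 and C7 are joined by the double bond, and each carries one hydrogen. The third ring carbon, a methylene group, stands next to both C8 and C7 and keeps its two hydrogens. The double bond therefore lies inside a ring of three carbons, and neither C8 nor C7 bears any substituent outside that ring.

Now look at the other end of the path, the product `CC[N:1]1[CH2:9][C@H:8]2C[C@H:7]2[O:3]1`. Two bonds form. C9-C8 is a new bond that joins the methylene end of the nitrone to one alkene carbon, and O3-C7 is a new bond that joins the oxygen to the other. C9-N1 drops to a single bond, and C8-C7 drops to a single bond. No atom leaves: everything in the two molecules is found again in the product. The formal charges on N1 and O3 are gone as drawn, the ethyl group is still on N1, and the ring of three carbons is still there, with C8 and C7 as two of its members.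

Between these two ends lies the saddle point. There the reacting atoms form a ring of five atoms, and its shape is endo.

A bond's progress is the share made of its change in Wiberg bond order from end to end of the path; the energies, electronic, in the gas phase, at B3LYP-D3(BJ)/def2-SVP, count from the complex of the two partners. 7.2 kcal/mol up to the saddle point, -48.0 kcal/mol from end to end of the path. At the saddle point C9-C8 measures 2.26 Å (bond order 0.31) and O3-C7 measures 2.22 Å (bond order 0.27). There the two forming bonds have come 28% of their way on the mean; in its class, 415 steps computed alike, the median is 39% and eight of ten lie between 30% and 42%: this step lies under the lower end of that span. These steps split at their median reaction energy, -20.9 kcal/mol: the more downhill half has its saddle points at a median of 37%, the other half at 41%: in this class the bonds have come less far at the saddle points of the more downhill steps; this step is of the more downhill half. Its class beside two others computed alike, in the order of their median reaction energies; each gives that median and the median of how far the bonds have come at the saddle points: a 1,3-dipolar cycloaddition of an azomethine ylide to an alkene, 258 steps: -43.0 kcal/mol, 27%; this step's class, 415 steps: -20.9 kcal/mol, 39%; a 1,3-dipolar cycloaddition of nitrous oxide to an alkene, 71 steps: +0.9 kcal/mol, 42%. Within 9 points of the median of this step's class: there lie eight of ten or more of its steps, and so much a next step of the class has to allow for; less far the more downhill that next step is. At the more reliable ωB97M-V/def2-TZVP the median reaction energy for the 1,3-dipolar cycloaddition of nitrous oxide to an alkene would be about -5 kcal/mol in place of +0.9 kcal/mol, so over half of the steps counted for it are downhill, not uphill.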